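Look at what sits on the reacting atoms in the drawing: `FC(F)(F)c1cccc([CH2:5][OH:1])c1.FC[CH:2]=[O:4]>>FC(F)(F)c1cccc([CH:5]=[O:1])c1.FC[CH2:2][OH:4]`. C5 carries O1, H5 and a benzene ring with a trifluoromethyl group in the meta position, and H1 sits on O1. C2 is the aldehyde carbon, double-bonded to O4, and its neighbour is a methylene carbon bearing one fluorine.

As drawn, from left to right, this step is an uncatalysed transfer of two hydrogens from an alcohol to a carbonyl group.

Which bonds change? H5-C2 and H1-O4 form, and H5-C5 and O1-H1 break. C5-O1 rises to a double bond and C2-O4 drops to a single bond.

How hard should that be? The forecaster reasoned that the molecules would have to organise the transition state by themselves. It expected the shift of H5 between two carbons to be demanding. It reasoned that the carbonyl would be only weakly activated. The fluorine should make that carbonyl more electrophilic and cheapen the delivery of H5 to C2. The ring should help as H5 departs from C5, and the trifluoromethyl group should slightly counteract that help.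

And the overall energy? The forecaster expected the new aryl aldehyde to gain conjugation between carbonyl and ring. It reasoned that the fluorine would destabilise the starting aldehyde. The transfer should therefore run downhill.

Now to the calculation. Energies are given in electronic energy at ωB97M-V/def2-TZVP//B3LYP-D3(BJ)/def2-SVP in the gas phase and a barrier is counted from the separated molecules, unless something else is named.

How high is the saddle point? The calculation finds a 24.4 kcal/mol barrier in electronic energy above the separated molecules at ωB97M-V/def2-TZVP//B3LYP-D3(BJ)/def2-SVP in the gas phase. The blind forecast of 33.0 kcal/mol for the barrier in electronic energy above the separated molecules at ωB97M-V/def2-TZVP//B3LYP-D3(BJ)/def2-SVP in the gas phase was 8.6 kcal/mol too high.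

But what do you mean when you say "the barrier"? Walk through the kinds of energy with me, one at a time. Put in the zero-point energy and you have a 22.1 kcal/mol barrier in electronic energy with zero-point energy above the separated molecules at ωB97M-V/def2-TZVP//B3LYP-D3(BJ)/def2-SVP in the gas phase. Enthalpy brings a 21.2 kcal/mol barrier in enthalpy above the separated molecules at ωB97M-V/def2-TZVP//B3LYP-D3(BJ)/def2-SVP in the gas phase.

The free energy of activation is the difference in Gibbs free energy between the saddle point and the starting molecules, and it is the quantity that enters a rate. The harmonic treatment yields a 34.3 kcal/mol barrier in free energy (harmonic, 1 atm) above the separated molecules at ωB97M-V/def2-TZVP//B3LYP-D3(BJ)/def2-SVP in the gas phase. Treat the low modes after Grimme and you reach a 35.6 kcal/mol barrier in free energy (low modes after Grimme, 1 atm) above the separated molecules at ωB97M-V/def2-TZVP//B3LYP-D3(BJ)/def2-SVP in the gas phase.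

What about the standard state? The harmonic treatment now has a 32.4 kcal/mol barrier in free energy (harmonic, 1 M) above the separated molecules at ωB97M-V/def2-TZVP//B3LYP-D3(BJ)/def2-SVP in the gas phase. The low modes after Grimme give a 33.7 kcal/mol barrier in free energy (low modes after Grimme, 1 M) above the separated molecules at ωB97M-V/def2-TZVP//B3LYP-D3(BJ)/def2-SVP in the gas phase.

Where does the step lead? The path ends with a -2.1 kcal/mol reaction energy in electronic energy between the minima at the two ends of the path at ωB97M-V/def2-TZVP//B3LYP-D3(BJ)/def2-SVP in the gas phase. The geometry method has a -2.4 kcal/mol reaction energy in electronic energy between the minima at the two ends of the path at B3LYP-D3(BJ)/def2-SVP in the gas phase. The free molecules show a -6.5 kcal/mol reaction energy in electronic energy between the separate, relaxed molecules of the two sides at ωB97M-V/def2-TZVP//B3LYP-D3(BJ)/def2-SVP in the gas phase. The blind forecast of -4.0 kcal/mol for the reaction energy in electronic energy between the separate, relaxed molecules of the two sides at ωB97M-V/def2-TZVP//B3LYP-D3(BJ)/def2-SVP in the gas phase was 2.5 kcal/mol too high.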